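Six atoms make up the ring in which the bonds change at the transition state of `N[C:5](O)=[O:4].C[CH2:8][C:7](C)(O)[OH:1]>>C[CH2:8][C:5](N)(O)[OH:4].C[C:7](O)=[O:1]`: C5, O4, H1, O1, C7 and C8, in that order around the ring. What can be trusted at this stage is what the drawing shows, so the ring is worth tracing atom by atom. In `N[C:5](O)=[O:4]`, C5 carries an amino group and a hydroxyl group and is double-bonded to O4. In `C[CH2:8][C:7](C)(O)[OH:1]`, C7 carries a methyl group, a hydroxyl group and O1, which holds H1, and C7 is also joined to C8, the methylene end of an ethyl group. On the other side of the arrow, `C[CH2:8][C:5](N)(O)[OH:4]` has C8 on C5 and the former H1 on O4, and `C[C:7](O)=[O:1]` has C7 double-bonded to O1.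

Setting the two sides against each other, two bonds form, C5-C8 and O4-H1, and two break, C8-C7 and O1-H1. C7-O1 rises to a double bond and C5-O4 drops to a single bond. So C8 changes partner, from C7 to C5, and H1 changes partner, from O1 to O4.

The drawing settles this much and stops there. Three things stay open. How high is the barrier for this exchange? Where on the path does the transition state lie? And do the bonds change together or one after the other?

Any answer needs its terms fixed. Energies are given in electronic energy at B3LYP-D3(BJ)/def2-SVP in the gas phase, unless something else is named, and a barrier is counted from the complex of the two partners. Bond orders are Wiberg bond orders in the IAO basis.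

The first thing to look at is the ring itself. How far apart are C5 and C8, and where does H1 stand between O1 and O4? 1% into the stretch of the path in which the bonds change, the electronic energy at B3LYP-D3(BJ)/def2-SVP in the gas phase stands at 18.6 kcal/mol above the complex of the two partners; C5-C8 is 2.82 Å long (bond order 0.00), O4-H1 is 1.60 Å long (0.14), C8-C7 is 1.61 Å long (0.95), O1-H1 is 0.99 Å long (0.72).

Next comes the summit of the path, and a sceptic wants its place as well as its height. Where does it stand? The transition state comes at 67% of the stretch of the path in which the bonds change, and judged by how far the bond changes have come, the transition state is late. And how high is it? The calculation gives a barrier of 75.9 kcal/mol in electronic energy above the complex of the two partners at B3LYP-D3(BJ)/def2-SVP in the gas phase. Beside it stands a barrier of 83.4 kcal/mol in electronic energy above the complex of the two partners at ωB97M-V/def2-TZVP//B3LYP-D3(BJ)/def2-SVP in the gas phase.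

A height alone leaves the four bonds unaccounted for. At the saddle point, how far has each of them come? O1-H1 and O4-H1 are about equally far along at the transition state. O4-H1 is further along than C8-C7 at the transition state, and at the transition state, C8-C7 is further along than C5-C8.

Past the saddle point, the ring has to be inspected once again. Where do C8 and H1 stand now, between their old partners and their new ones? 76% into the stretch of the path in which the bonds change, the electronic energy at B3LYP-D3(BJ)/def2-SVP in the gas phase stands at 73.8 kcal/mol above the complex of the two partners; C5-C8 is 2.31 Å long (bond order 0.44), O4-H1 is 0.99 Å long (0.73), C8-C7 is 2.51 Å long (0.16), O1-H1 is 1.66 Å long (0.12). The point at 76% of that stretch is not the path's end: its energy stands 62.1 kcal/mol above the minimum at the product end of the path. The step comes with a reaction energy of 11.7 kcal/mol in electronic energy between the minima at the two ends of the path at B3LYP-D3(BJ)/def2-SVP in the gas phase.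

What, then, of the order in which the bonds change? Along the path the bonds change in one stage. The two bonds to H1 are the pair to test next. Along the path O1-H1 and O4-H1 change together. O1-H1 is half changed at 35% of the stretch of the path in which the bonds change, and O4-H1 is half changed at 35% of that stretch. What of the carbon-carbon bond that breaks? C8-C7 is half changed at 57% of that stretch. And the carbon-carbon bond that forms? C5-C8 is half changed at 78% of that stretch. That leaves the comparison between this new bond and the bonds to H1. Along the path C5-C8 lags behind O1-H1, and along the path C5-C8 lags behind O4-H1.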